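Study notes on one step: `[CH:8]#[N+:3][S-:7].CN(C)C(=O)[CH:2]=[C:9](C)C>>CN(C)C(=O)[C@@H:2]1[CH:8]=[N:3][S:7][C:9]1(C)C`.

The forecaster thought S7 would be the electron-rich end and that C9 would accept electrons. As drawn, from left to right, this step is a 1,3-dipolar cycloaddition of a nitrile sulfide to an alkene. Partner A is `[CH:8]#[N+:3][S-:7]`, which bears N3, S7 and C8, and partner B is `C[C:9](C)=[CH:2]C(=O)N(C)C`, which bears C2 and C9.

Reading the drawing: in partner A, C8 is bonded to N3 and N3 to S7, with a positive charge drawn on N3 and a negative charge on S7. In partner B, C2 and C9 share the double bond. C2 carries the dimethylamide group and one hydrogen, and C9 carries two methyl groups. Two bonds form, C8-C2 and S7-C9. C2-C9 drops to a single bond, and C8-N3 is drawn as a double bond in the product. The product holds a five-membered ring.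

Back to the forecast, starting with the distances. The forecaster expected sulfur to go to C9 and C8 to go to C2. It reasoned that the two methyl groups on C9 would keep the approaching sulfur at a distance. It argued that S7-C9 should stay long at the transition state for that reason. It reasoned that carbon-sulfur bonds would be longer than carbon-carbon bonds anyway. Even a synchronous event should then show a longer S7-C9 distance. The forecaster expected C8-C2 to be the tighter contact of the two.

For the barrier, the forecaster judged that the dimethylamide group would be a weaker activating group than an ester or a nitrile. It reasoned that the two methyl groups on C9 would add to the cost. It argued that lost conjugation at C2 would add to the cost as well, once that carbon pyramidalized. These costs should all count against the climb from the weakly bound complex.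

For the look of the transition state, the forecaster thought that nitrile sulfides would be reactive, with a small singlet-triplet gap. That should make the transition state neither very early nor very late. The forecaster concluded that it would be central.

Now the calculation. The saddle point is s-cis: the oxygen of the carbonyl group on C2 lies on the same side of its bond to C2 as the double bond C2-C9. In the calculation this structure has a single imaginary frequency of 363i cm-1, and the path runs in one stage.

Start with the carbon-carbon contact: the optimised structure has C8-C2 measuring 2.22 Å at the transition state. The forecast of 2.22 Å for C8-C2 was exactly right, which counts as a hit. S7-C9 is the other new bond, and here the structure has S7-C9 measuring 2.80 Å. The forecast of 2.50 Å for S7-C9 was 0.30 Å too short. The ring then has C8-C2 measuring 1.53 Å at the product end of the path and S7-C9 measuring 1.88 Å.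

The charges are IAO charges and the bond orders are of Wiberg's kind, in the IAO basis, at B3LYP-D3(BJ)/def2-SVP. How far have the two new bonds come? They show a bond order of 0.29 for C8-C2 at the transition state and a bond order of 0.25 for S7-C9. On average the two forming bonds stand at 28% of their change in bond order, with a synchronicity of 0.96 at the transition state. The blind forecast that the transition state would be central does not hold: the saddle point is early.

The two multiple bonds of the partners stand at a bond order of 2.24 for C8-N3 at the transition state and a bond order of 1.50 for C2-C9. Of the stretching of the two forming bonds in the imaginary mode, C8-C2 makes up 80%. For S7 the path has a charge of -0.10 e on S7 at the reactant end of the path and a charge of 0.00 e on S7 at the transition state. The partners carry a net charge of -0.01 e on partner A at the transition state and a net charge of 0.01 e on partner B at the transition state.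

Energies next. Energies are given in free energy (low modes after Grimme, 1 atm) at ωB97M-V/def2-TZVP//B3LYP-D3(BJ)/def2-SVP in the gas phase, unless something else is named, and a barrier is counted from the complex of the two partners. On the frontier orbitals, the gap from the HOMO of partner A to the LUMO of partner B at B3LYP-D3(BJ)/def2-SVP, 5.6 eV, and the gap from the HOMO of partner B to the LUMO of partner A at B3LYP-D3(BJ)/def2-SVP, 5.7 eV, are about the same. Over the whole step there is a -34.8 kcal/mol reaction energy in free energy (low modes after Grimme, 1 atm) between the minima at the two ends of the path at ωB97M-V/def2-TZVP//B3LYP-D3(BJ)/def2-SVP in the gas phase.

How high is the saddle point? The calculation gives a barrier in free energy (low modes after Grimme, 1 atm) above the complex of the two partners at ωB97M-V/def2-TZVP//B3LYP-D3(BJ)/def2-SVP in the gas phase that comes to 18.5 kcal/mol. The blind forecast of 23.0 kcal/mol for the barrier in free energy (low modes after Grimme, 1 atm) above the complex of the two partners at ωB97M-V/def2-TZVP//B3LYP-D3(BJ)/def2-SVP in the gas phase was 4.5 kcal/mol too high.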